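In `C[C:2]1=[C:10](c2ccco2)[CH2:7][CH:11]=[CH:9][CH2:3]1>>C[c:2]1[c:10](-c2ccco2)[cH:7][cH:11][cH:9][cH:3]1.[H][H]`, the bond to be made is H7-H3, and the bonds to be broken are H7-C7 and C3-H3. The step drawn here, read from left to right, is a loss of dihydrogen from a cyclohexa-1,4-diene to an arene.

What does the reactant look like? Its six-membered carbon ring runs C2, C10, C7, C11, C9, C3 and back to C2, with double bonds at C10-C2 and C9-C11.

What sits at the reacting carbons? C7 and C3 are methylene carbons, opposite each other in the ring, and H7 and H3 are one hydrogen from each pair. C7 stands between C10 and C11, and C3 between C2 and C9. C10 carries a furan ring, bound through the carbon next to its oxygen, and C2 carries a methyl group.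

What comes out? The products are dihydrogen, holding H7 and H3, and an arene, a benzene ring with its two substituents on neighbouring carbons.

Which ring bonds change? C7-C10, C7-C11, C2-C3 and C3-C9, drawn single in the diene, gain double-bond character. C10-C2 and C9-C11, drawn double there, become bonds of the arene ring.

Barriers are heights above the reactant at its lowest located minimum; every barrier here is an electronic energy at B3LYP-D3(BJ)/def2-SVP; a solvent model enters by single points alone, on the geometries optimised in the gas phase. For this step the calculation gives a barrier of 45.5 kcal/mol in a conductor-like polarizable continuum model of acetonitrile and of 45.8 kcal/mol in the SMD (solvation model based on density) continuum model of acetonitrile, and the shift is +0.3 kcal/mol. With 117 steps of this class counted, eight of ten shifts lie from +0.2 kcal/mol to +0.3 kcal/mol, around a median of +0.3 kcal/mol; this step, itself counted, lies at the upper edge of that span. Where a further step of this class comes in, the estimate of the barrier in the SMD model of acetonitrile is the value in the conductor-like model of acetonitrile plus 0.3 kcal/mol; the margin that goes with the estimate is 0.1 kcal/mol, the farthest that the span runs from its median; such a margin leaves each model's own error aside. Put to this step, the rule gives 45.5 kcal/mol plus 0.3 kcal/mol, or 45.8 kcal/mol: to the tenth the barrier computed in the SMD model of acetonitrile; with nothing added the gap would be 0.3 kcal/mol.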